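`CCOC(=O)[C:1]1=[CH:9][C@H:2]2CC[C@@H:5]1[C:3]2=[O:4]`

Which bonds have to be made and broken, beginning with C2-C3 and C5-C3, in this step: `CCOC(=O)[C:1]1=[CH:9][C@H:2]2CC[C@@H:5]1[C:3]2=[O:4]>>CCOC(=O)[C:1]1=[CH:5]CC[CH:2]=[CH:9]1.[C-:3]#[O+:4]`?

The step drawn here, read from left to right, is a cheletropic loss of carbon monoxide from a cyclic ketone to a diene.

Let us take the bonds one at a time. C2-C3 breaks and C5-C3 breaks; these are the two bonds that tie the carbonyl carbon C3 to the rest of the molecule. Four further bonds change their order. C2-C9 rises to a double bond, C1-C5 rises to a double bond, and C9-C1 drops to a single bond. C3-O4, a double bond in the ketone, becomes a triple bond. Every pair of atoms in this list is already bonded in the reactant.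

Now look at where these atoms sit in `CCOC(=O)[C:1]1=[CH:9][C@H:2]2CC[C@@H:5]1[C:3]2=[O:4]`, a bicyclic ketone. Its six-membered carbon ring runs through C1, C9, C2, two methylene carbons and C5. C2 and C5 are the bridgeheads and drawn stereocentres; each bears one hydrogen and one of the methylene carbons. C3 spans them as a one-atom bridge and bears O4. C1 and C9 share the drawn ring double bond. C1 bears the ethyl ester group and is bonded to C5, while C9 bears one hydrogen and is bonded to C2. The two methylene carbons stand outside the list of changing bonds.

In `CCOC(=O)[C:1]1=[CH:5]CC[CH:2]=[CH:9]1`, the six-membered ring now holds the double bonds C1-C5 and C2-C9, joined through C9-C1, with the ester group on C1 and one hydrogen each on C2, C5 and C9. C3 and O4 leave as `[C-:3]#[O+:4]`, with a negative formal charge on C3 and a positive one on O4.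

Barriers from the reactant at its lowest located minimum, in electronic energy, in the gas phase, on geometries optimised at B3LYP-D3(BJ)/def2-SVP.

This step's barrier is 32.0 kcal/mol at B3LYP-D3(BJ)/def2-SVP and 29.3 kcal/mol at B3LYP-D3(BJ)/def2-TZVP: it moves by -2.7 kcal/mol.

That move has a median of -3.5 kcal/mol in its class (378 steps computed alike) and runs from -4.0 kcal/mol to -2.7 kcal/mol in eight of ten: this step lies at the upper edge of that span.

In eight of ten or more of these steps the class's median, added to the barrier at B3LYP-D3(BJ)/def2-SVP, gave the barrier at B3LYP-D3(BJ)/def2-TZVP to within 0.8 kcal/mol: on a next step of the class computed alike allow for that much.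

On this step itself 32.0 kcal/mol with the median added gives 28.5 kcal/mol, 0.8 kcal/mol from the 29.3 kcal/mol at B3LYP-D3(BJ)/def2-TZVP: within that allowance.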